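What could anyone know about this step before a calculation? The forecaster saw the two drawn ends and the bonds that change, and it saw no energy, no distance and no bond order. The reaction as drawn is `F[B:7](F)[CH2:4]/[CH:3]=[CH:9]/Oc1ccccc1>>F[B:7](F)[C@H:9](Oc1ccccc1)[CH:3]=[CH2:4]`.

The step drawn here, read from left to right, is a 1,3-borotropic shift of an allylboron compound.

What does the drawing settle? In the reactant, B7 carries two fluorines and sits on C4, a methylene end, while C3 and C9 share the double bond. C9 also bears the phenoxy group through its oxygen. In the product, B7 stands on C9, which keeps the phenoxy group. B7-C9 forms and B7-C4 breaks. C3-C9 drops to a single bond, and C4-C3 rises to a double bond. The drawing leaves open what lies between the two ends: how long the two boron-carbon bonds are at the saddle point, how far they have changed there, and what the passage costs.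

The forecaster reasoned that the empty orbital on boron would overlap the allyl π system. It reasoned that the two fluorines should keep boron strongly electron-poor and strengthen this overlap, but it was probably mistaken about the overlap, which fluorine lone pairs tend to weaken by donating into the empty orbital. The forecaster mistakenly thought that the phenoxy group would push electron density onto C9, whereas in an enol ether the oxygen pushes it onto the far carbon, here C3. From that mistaken premise it inferred that C9 should reach toward boron readily and that this should lower the barrier. It expected the product to profit from the oxygen lone pairs near boron, which should keep the transition state from being late. The forecaster expected a central transition state. It expected both boron-carbon distances to be stretched beyond a normal single bond, with the breaking one the longer because C9 was thought, on that mistaken view of the phenoxy group, to be the better donor. It guessed a figure for the barrier and one for each of the two distances.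

What has to be known first is the shape of the path. Along the path the bonds change in one stage. The saddle point on it has a single imaginary frequency of 526i cm-1. Which motion does that mode carry? Of the stretching of the two forming and breaking bonds in the imaginary mode, B7-C4 makes up 60%.

How long are the two boron-carbon bonds at that point? The bond that breaks starts from a B7-C4 distance of 1.57 Å at the reactant end of the path. At the saddle point the calculation has a B7-C4 distance of 1.88 Å at the transition state. The forecast of 2.20 Å for B7-C4 came out 0.32 Å too long. The bond that forms is defined by its final value, a B7-C9 distance of 1.59 Å at the product end of the path. The optimised saddle point has a B7-C9 distance of 1.79 Å at the transition state. The forecast of 2.10 Å for B7-C9 came out 0.31 Å too long.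

Lengths alone leave the question of progress open, and answering it needs a measure: by bond order is meant the Wiberg bond order in the IAO basis, by charge the IAO charge, at B3LYP-D3(BJ)/def2-SVP. The boron bonds at the saddle point are B7-C9 with a bond order of 0.56 at the transition state and B7-C4 with a bond order of 0.50. The carbon frame has C4-C3 with a bond order of 1.33 and C3-C9 with a bond order of 1.21. How far has each boron bond come? B7-C9 has made 60% of its change in bond order, and B7-C4 has made 50% of its change in bond order. The two forming and breaking bonds have made 55% of their change in bond order on average. On the position of the saddle point, the blind forecast that the transition state would be central holds: the saddle point is central.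

What about the charge on the atom that migrates? B7 has 0.74 e on B7 at the reactant end of the path and 0.64 e on B7 at the transition state.

One question remains, and it needs a convention: energies are given in free energy (harmonic, 1 atm) at ωB97M-V/def2-TZVP//B3LYP-D3(BJ)/def2-SVP in the gas phase, unless something else is named, and a barrier is counted from the minimum at the reactant end of the path. For the step as a whole, the calculation sets a reaction energy of 7.1 kcal/mol in free energy (harmonic, 1 atm) between the minima at the two ends of the path at ωB97M-V/def2-TZVP//B3LYP-D3(BJ)/def2-SVP in the gas phase. What does it cost to reach the saddle point? The climb comes out as a 36.4 kcal/mol barrier in free energy (harmonic, 1 atm) above the minimum at the reactant end of the path at ωB97M-V/def2-TZVP//B3LYP-D3(BJ)/def2-SVP in the gas phase. The blind forecast of 18.0 kcal/mol for the barrier in free energy (harmonic, 1 atm) above the minimum at the reactant end of the path at ωB97M-V/def2-TZVP//B3LYP-D3(BJ)/def2-SVP in the gas phase came out 18.4 kcal/mol too low.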